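Student: In this reaction, `C1C[CH2:9][N:7]1[CH:3]=[O:5]>>[H][H].C1C[CH:9]=[N:7]1.[O+:5]#[C-:3]`, which atom's charge turns more negative than any other on the way to the transition state: is it one of the two hydrogens that leave, the formyl one or the one on the ring carbon next to nitrogen?

Tutor: The starting molecule `C1C[CH2:9][N:7]1[CH:3]=[O:5]` is a four-membered ring of one nitrogen and three carbons, with a formyl group on the nitrogen. It falls apart into dihydrogen `[H][H]`, the cyclic imine `C1C[CH:9]=[N:7]1` and carbon monoxide `[O+:5]#[C-:3]`. H3-H9 forms, while C3-H3, C9-H9 and C3-N7 break. For the far side of the step, the product end of the path is one complex in which the product molecules lie side by side.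

The IAO charges on the named atoms, at B3LYP-D3(BJ)/def2-SVP, in e, each at the reactant end of the path, at the transition state and at the product end: O5 -0.47, -0.26, -0.18; C3 0.30, 0.21, 0.16; H3 0.08, 0.04, 0.01; H9 0.13, -0.05, -0.02; C9 -0.13, -0.02, 0.03; N7 -0.19, -0.22, -0.29.

H9 is the hydrogen on C9, the ring carbon bonded to the nitrogen, and on the way to the transition state H9 has become more negative by 0.18 e: the largest such shift among the named atoms. O5 is the oxygen of the formyl group, bonded to C3 alone, and among the named atoms O5 has become more positive by 0.21 e on the way to the transition state, more than any other. Most of the shift in charge on the named atoms is done by the transition state.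

The Wiberg bond orders (IAO basis, at B3LYP-D3(BJ)/def2-SVP) of the bonds that change, again at the reactant end of the path, the transition state and the product end: H3-H9 0.00, 0.64, 0.99; C3-H3 0.89, 0.27, 0.00; C9-H9 0.95, 0.24, 0.00; C3-N7 1.23, 0.66, 0.03; O5-C3 1.74, 2.19, 2.51; N7-C9 0.99, 1.46, 1.90.

C9-H9 ties that ring hydrogen to its carbon, and C3-N7 ties the formyl carbon to the ring nitrogen; of the bonds that form or break, C9-H9, which breaks, has come furthest at the transition state, 74% of its change in bond order, and C3-N7, which breaks, least, 48%. H9 is the atom at which both C9-H9 and H3-H9 end. The Wiberg orders of an atom's own changing bonds, summed at the reactant end of the path, then at the transition state, then at the product end: H9 (H3-H9 and C9-H9): 0.95, 0.88, 0.99, with a value at the transition state that is neither its lowest nor its highest by as much as 0.10.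

For the splitting of the formyl group from the ring and the release of dihydrogen in the same step, the calculation gives a barrier of 87.8 kcal/mol in electronic energy above the minimum at the reactant end of the path at ωB97M-V/def2-TZVP//B3LYP-D3(BJ)/def2-SVP in the gas phase.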